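`c1ccc(C[C@H:1]2[CH:7]=[CH:3][CH2:4]2)cc1>>c1ccc(C/[CH:1]=[CH:7]/[CH:3]=[CH2:4])cc1`

`FC(F)[C@@H:1]1[CH:7]=[CH:3][CH2:4]1>>FC(F)/[CH:1]=[CH:7]/[CH:3]=[CH2:4]`

Read from left to right, both reactions drawn here are of one class: each is an electrocyclic ring opening of a cyclobutene.

One swap separates the two structures: the group on C1 is benzyl in the benzyl member and difluoromethyl in the difluoromethyl member, and the rest of the drawing is the same. Each reactant is a four-membered carbon ring, with ring atoms in the order C1, C7, C3, C4. The ring double bond is C7-C3, and C4 is the ring methylene. C1 carries one hydrogen plus the group and is a stereocentre as drawn. Benzyl here is a methylene joined to C1, with a phenyl ring at its other end, which puts that phenyl ring one carbon out from C1. Difluoromethyl is a single carbon joined to C1, bearing two fluorines and a hydrogen. In both reactions C1-C4 breaks, and no bond forms between atoms that were apart. C7-C3 drops to a single bond, and C1-C7 and C3-C4 each rise to a double bond. The group therefore sits directly on an atom of the breaking bond, and C4, at the other end of that bond, carries only hydrogens. The products are open-chain dienes with C4 as a methylene end, and the group and C3 stand trans across C1-C7 as drawn.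

The geometries come from B3LYP-D3(BJ)/def2-SVP for both kinds of energy, the harmonic frequencies from the same level; the numbers compared are barriers at B3LYP-D3(BJ)/def2-SVP in the gas phase; no lower barrier is named where the two lie within 1.0 kcal/mol; the zero of both barriers is the reactant at its lowest located minimum; a free energy here means 298.15 K and an ideal gas at 1 atm for every molecule. For the benzyl member the barrier in electronic energy is 33.4 kcal/mol, for the difluoromethyl member it is 35.7 kcal/mol: the two lie 2.3 kcal/mol apart, and the benzyl member has the lower barrier. The benzyl member comes to a barrier of 31.1 kcal/mol in free energy, the difluoromethyl member to one of 33.0 kcal/mol; the benzyl member's is the lower by 1.9 kcal/mol. With the change of the kind of energy the benzyl member's barrier moves by -2.3 kcal/mol and the difluoromethyl member's by -2.7 kcal/mol; the difluoromethyl member's barrier less the benzyl member's makes a gap of +2.3 kcal/mol before the change and of +1.9 kcal/mol after, a move of 0.4 kcal/mol. With 177 pairs of 120 reactions of this class counted, a gap moves by 0.4 kcal/mol in the median where a barrier moves by 1.7 kcal/mol (sizes alone), and by 0.7 kcal/mol or less in eight pairs of ten; of the 110 pairs whose gap is called in electronic energy, the order in free energy is the same in 100, the reverse in none and too close to call in 10; the count takes in this pair too. For a further pair of this class, the gap in electronic energy carries over to free energy as it is, within 0.7 kcal/mol in eight cases of ten; a barrier by itself moves by 1.7 kcal/mol in the median, at least twice as far as a gap (0.4 kcal/mol); these numbers leave aside how near the harmonic treatment comes to the truth. The gap of this pair moves by 0.4 kcal/mol, which lies within the 0.7 kcal/mol that covers eight cases of ten; the pair's order holds: the benzyl member has the lower barrier in electronic energy and in free energy.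

How often such an estimate holds was counted on some computed cases of the class; for further cases it may hold less often.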